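`O[CH:9]=[O:4].C/[CH:2]=[C:1](/C)N`

The bonds at issue are C2-C9, C1-O4, C1-C2 and C9-O4, all four labelled in `O[CH:9]=[O:4].C/[CH:2]=[C:1](/C)N>>C[C@H:2]1[C@H:9](O)[O:4][C@@:1]1(C)N`. Sorted by what happens to the bonds, this step stands with steps that start from two molecules, from a public data set, recomputed alike, in which likewise a carbon-carbon bond forms, a carbon-oxygen bond forms, a carbon-carbon double bond becomes a single bond and a carbon-oxygen double bond becomes a single bond. The sorting looks at the changing bonds and at which of them share an atom, at nothing beyond in the molecules; the members hold up to 10 non-hydrogen atoms. One molecule is formic acid: C9 carries a hydrogen, a hydroxyl group and the double-bonded O4. The other is an alkene with an amino group on the double bond: C1 carries that amino group and a methyl group, and C2 carries a methyl group and a hydrogen. The four reacting atoms are the ends of two double bonds, C1-C2 in the alkene and C9-O4 in the acid. Between the two molecules, C2-C9 forms, joining the alkene carbon C2 to the acid carbon. C1-O4 forms, joining the carbon that bears the amino group to the carbonyl oxygen. C1-C2 drops to a single bond, and C9-O4 drops to a single bond. New in the product is a four-membered ring, an oxetane, in which O4 links C1 and C9. C1 now bears O4 beside its amino and methyl groups, C9 bears O4 and C2 beside its hydroxyl group and hydrogen, and C2 bears C9 beside its methyl group and hydrogen. The drawing fixes a configuration at each of C1, C2 and C9. Gas phase, electronic energies, barriers from the separated molecules; the geometries come from B3LYP-D3(BJ)/def2-SVP. -5.5 kcal/mol: by so much this step's barrier moves from B3LYP/def2-SVP, 36.1 kcal/mol, to B3LYP-D3(BJ)/def2-SVP, 30.6 kcal/mol. Over 193 steps of the class, computed alike, that change has a median of -5.7 kcal/mol; its middle eight tenths run from -7.1 kcal/mol to -4.8 kcal/mol: this step lies inside that span. The barrier at B3LYP/def2-SVP with the class's median added came within 1.4 kcal/mol of the barrier at B3LYP-D3(BJ)/def2-SVP in eight of ten or more of these steps: allow for as much on a next step of the class. This step's own barriers, 36.1 kcal/mol at B3LYP/def2-SVP and 30.6 kcal/mol at B3LYP-D3(BJ)/def2-SVP, differ by 5.5 kcal/mol; the sum with the median, 30.4 kcal/mol, is 0.2 kcal/mol off, within the allowance. This step is itself among the 193 steps counted.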